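The drawing fixes the bonds to be made and broken: `O=C1CC[N+:5](=[CH2:6])[N-:4]1.CC(=O)N[C:7](C)=[CH2:9]>>CC(=O)N[C@:7]1(C)[N:4]2C(=O)CC[N:5]2[CH2:6][CH2:9]1`. C6-C9 forms and N4-C7 forms. C6-N5 drops to a single bond, and C9-C7 drops to a single bond.

As drawn, from left to right, this step is a 1,3-dipolar cycloaddition of an azomethine imine to an alkene.

In the first partner, N5 carries the formal positive charge, N4 the formal negative charge, and C6 is a methylene end. In the second partner, C9 is the methylene end of the alkene, while C7 bears a methyl group and the nitrogen of the acetamide group. The saddle point between them has the endo shape, with methyl as the reference group.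

How high is that saddle point? A single saddle point can be quoted as several barriers, all correct. Which kind of energy is meant, and how far does the number move from one kind to the next?

The setting, unless another is named: electronic energy, ωB97M-V/def2-TZVP//B3LYP-D3(BJ)/def2-SVP, the gas phase, with a barrier measured from the complex of the two partners. On that footing the calculation gives a barrier of 19.0 kcal/mol at ωB97M-V/def2-TZVP//B3LYP-D3(BJ)/def2-SVP in the gas phase, in electronic energy, above the complex of the two partners.

What happens once the vibrations enter? Zero-point energy is the vibrational energy that a molecule keeps even in its vibrational ground state. With this term included, the climb comes out as a barrier of 19.2 kcal/mol at ωB97M-V/def2-TZVP//B3LYP-D3(BJ)/def2-SVP in the gas phase, in electronic energy with zero-point energy, above the complex of the two partners. Going from electronic energy to electronic energy with zero-point energy at B3LYP-D3(BJ)/def2-SVP in the gas phase moves the barrier, counted from the complex of the two partners, by 0.2 kcal/mol: the two values count as about the same.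

And the enthalpy? The saddle point stands at a barrier of 18.3 kcal/mol at ωB97M-V/def2-TZVP//B3LYP-D3(BJ)/def2-SVP in the gas phase, in enthalpy, above the complex of the two partners. Going from electronic energy to enthalpy at B3LYP-D3(BJ)/def2-SVP in the gas phase moves the barrier, counted from the complex of the two partners, by 0.7 kcal/mol: the two values count as about the same.

Where does free energy place it? The harmonic treatment brings a barrier of 20.5 kcal/mol at ωB97M-V/def2-TZVP//B3LYP-D3(BJ)/def2-SVP in the gas phase, in free energy (harmonic, 1 atm), above the complex of the two partners.

How much hangs on the low modes? Their treatment after Grimme brings a barrier of 20.2 kcal/mol at ωB97M-V/def2-TZVP//B3LYP-D3(BJ)/def2-SVP in the gas phase, in free energy (low modes after Grimme, 1 atm), above the complex of the two partners.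

What does the standard state do? On the molar basis, the harmonic treatment carries a barrier of 20.5 kcal/mol at ωB97M-V/def2-TZVP//B3LYP-D3(BJ)/def2-SVP in the gas phase, in free energy (harmonic, 1 M), above the complex of the two partners. The Grimme treatment on that basis carries a barrier of 20.2 kcal/mol at ωB97M-V/def2-TZVP//B3LYP-D3(BJ)/def2-SVP in the gas phase, in free energy (low modes after Grimme, 1 M), above the complex of the two partners.

Where does the step lead once the new ring has closed?

The step has a -22.2 kcal/mol reaction energy at B3LYP-D3(BJ)/def2-SVP in the gas phase, in electronic energy, between the minima at the two ends of the path.

The path closes with a -28.3 kcal/mol reaction energy at ωB97M-V/def2-TZVP//B3LYP-D3(BJ)/def2-SVP in the gas phase, in electronic energy, between the minima at the two ends of the path.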